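Which bonds have to be made and which broken in `CC(C)(C)[C:1]#[N+:4][CH-:2]/[C:9](C(F)(F)F)=[N:7]/C>>CC(C)(C)[c:1]1[n:7](C)[c:9](C(F)(F)F)[cH:2][n:4]1`?

The step drawn here, read from left to right, is a ring closure of a C-imidoyl nitrile ylide to an imidazole.

One new bond has to be made: C1-N7 forms, and it joins the two ends of a five-atom chain. No connection between two atoms is lost outright, and every other change in the drawing is a change of bond order.

What stands on the left? The reactant `C/[N:7]=[C:9](/[CH-:2][N+:4]#[C:1]C(C)(C)C)C(F)(F)F` is an open chain that runs from C1 through N4, C2 and C9 to N7. It carries a formal plus charge on N4 and a formal minus charge on C2. C1 bears a tert-butyl group, C2 a single hydrogen, C9 a trifluoromethyl group and N7 a methyl group.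

What stands on the right? The product `Cn1c(C(F)(F)F)cnc1C(C)(C)C` is an imidazole, and its ring has five atoms, three of them carbon and two nitrogen.

Which bond orders change in the drawing? With the ring written in localised bonds, C9-N7 drops to a single bond, C2-C9 rises to a double bond, and C1-N4 drops from a triple to a double bond. The formal charges on N4 and C2 are gone on the product side.

Where do the groups stand in the ring? The tert-butyl group on C1 and the methyl group on N7 are on adjacent ring atoms, and the trifluoromethyl group is on C9, the other ring neighbour of N7.

Everything here is at B3LYP-D3(BJ)/def2-SVP in the gas phase, the geometries and harmonic frequencies too; throughout this class one molecule becomes another; the two reaction energies told here are taken between the reactant and the product, each at its lowest located minimum, as the product side's energy less the reactant side's; 298.15 K, every species an ideal gas at 1 atm; the entropy term means minus the temperature times the entropy of the product side less that of the reactant side, so lost entropy shows as a plus. The correction of this step is +5.8 kcal/mol: its reaction energy is -59.8 kcal/mol in electronic energy and -54.0 kcal/mol in free energy. This correction is made of +2.1 kcal/mol in zero-point energy and thermal enthalpy and +3.7 kcal/mol in the entropy term. Over all 17,607 computed steps in which one molecule becomes another, whatever their class, none larger than 26 non-hydrogen atoms, the middle one of the corrections is +0.1 kcal/mol; four in five stay between -1.6 kcal/mol and +3.1 kcal/mol; where no class is known, the rule by the count of molecules adds nothing to the electronic reaction energy; keep a margin of 3.0 kcal/mol. The 77 steps counted for this class have their median correction at +4.9 kcal/mol, and four in five of the corrections lie between +3.8 kcal/mol and +5.8 kcal/mol; this step's own correction lies at the upper end of that range. The class's rule gives a further step's reaction energy in free energy as its electronic reaction energy plus 4.9 kcal/mol, and its margin is 1.1 kcal/mol, and at least four in five of the counted corrections lie that near the median; it is the correction's spread that the margin measures: how accurate the reaction energy is at this level is another matter. This step by the count of molecules: -59.8 kcal/mol unchanged, against -54.0 kcal/mol from the calculation, a gap of 5.8 kcal/mol, outside the count's margin of 3.0 kcal/mol. The class's rule yields -59.8 kcal/mol plus 4.9 kcal/mol, that is -54.9 kcal/mol, and leaves 0.9 kcal/mol to the computed -54.0 kcal/mol: inside the class's margin of 1.1 kcal/mol; here the class's rule comes nearer. On the same geometries the more reliable ωB97M-V/def2-TZVP gives this step an electronic reaction energy of -67.1 kcal/mol.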